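The starting material `C[C@H:3]1[C:8](=O)[NH:9][C@@H:7]1O` is a four-membered ring: C3, C8, N9 and C7, joined in that sequence and closed from C7 back to C3. C3 carries a methyl group, C8 is the carbonyl carbon, N9 bears a hydrogen, and C7 carries a hydroxyl group. The products are two separate molecules, `[H]/[N:9]=[CH:7]/O` and `C[CH:3]=[C:8]=O`. Reading the one drawing against the other, the ring comes apart into two pieces. C7-C3 breaks and N9-C8 breaks. The two ring bonds that stay are the ones that hold each fragment in one piece: C3-C8 rises to a double bond in the ketene fragment, and C7-N9 rises to a double bond in the fragment that keeps the hydroxyl group. Nothing else in the drawings moves; the methyl group stays on C3 and the hydrogen stays on N9.

At the saddle point the reacting atoms form a ring of four atoms, the very atoms of the starting ring. Two broken bonds in one small ring raise a plain question: how high is the climb, and what does the cleavage cost overall? Before an energy is quoted, the convention: energies are given in electronic energy at ωB97M-V/def2-TZVP//B3LYP-D3(BJ)/def2-SVP in the gas phase, unless something else is named, and a barrier is counted from the minimum at the reactant end of the path. For this ring opening the calculation finds a 58.5 kcal/mol barrier in electronic energy above the minimum at the reactant end of the path at ωB97M-V/def2-TZVP//B3LYP-D3(BJ)/def2-SVP in the gas phase. The two fragments come out with a reaction energy of 26.7 kcal/mol in electronic energy between the minima at the two ends of the path at ωB97M-V/def2-TZVP//B3LYP-D3(BJ)/def2-SVP in the gas phase.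

How near to that barrier does one get with related reactions alone, before this case is treated by itself? What makes those related reactions one class?

The class is defined by the bonds that break and change their bond order (C7-C3 and N9-C8 break, and C3-C8 and C7-N9 change their bond order), by one reactant molecule and by the RGD1 data set, computed anew at B3LYP-D3(BJ)/def2-SVP; nothing else is shared by rule. The numbers of the class are counted over the 40 reactions of this class from the RGD1 data set that we have computed anew, each with a path of our own that joins its two ends.

The anchor is a median barrier of the class of 51.0 kcal/mol in electronic energy above the minimum at the reactant end of the path. Toward the bottom of the spread stands a 10th-percentile barrier of the class of 37.8 kcal/mol. The companion figure for the overall energy is a median reaction energy of the class of 22.0 kcal/mol in electronic energy. Applied to the present ring, the class card's estimate of 50.1 kcal/mol for the barrier in electronic energy above the minimum at the reactant end of the path at ωB97M-V/def2-TZVP//B3LYP-D3(BJ)/def2-SVP in the gas phase, made without this reaction, came out 8.4 kcal/mol too low. How good is such an estimate over the whole set? The test of the card against itself returns a mean absolute error of 11.5 kcal/mol for the card's own estimate of the barrier in electronic energy (the median of the other members), each member left out in turn, and for 5% of the members the left-out estimate lies within two kcal/mol of the calculated barrier.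

What about the geometry at the saddle point? How long are the two breaking bonds there? Among the related reactions the calculations give a 90th-percentile C7-C3 length of 2.57 Å at the transition states of the class and a median N9-C8 length of 2.20 Å. For the carbon-carbon bond, the class card's estimate of 1.85 Å for C7-C3 at the transition state, made without this reaction, came out 0.74 Å too short. For the bond from nitrogen to the carbonyl carbon, the class card's estimate of 2.26 Å for N9-C8 at the transition state, made without this reaction, came out 0.56 Å too long. The optimised saddle point of this reaction has 2.59 Å for C7-C3 and 1.70 Å for N9-C8 at the transition state. Which of the two breaking bonds has gone further at that point? To settle the yardstick, by bond order is meant the Wiberg bond order in the IAO basis, at B3LYP-D3(BJ)/def2-SVP. On that yardstick, at the transition state, N9-C8 is less advanced than C7-C3. As for where the saddle point lies along the path, this is a late transition state.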